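The drawing comes first: `C1[O:4][C@H:5]2C[C@@H:3]12>>C1[O+:4]=[C-:5]C[CH2:3]1`. The forecaster thought of a carbene insertion run backwards. It pictured the hydrogen on C5 crossing over to C3 as the bicyclic skeleton unzipped.

Read the drawing as a chemist would. The reactant is a four-membered ring holding the oxygen, fused to a three-membered carbon ring. The shared edge is C3-C5. The product has one five-membered ring, with the oxygen still in it. Going across the arrow, C3-C5 breaks, C5-H5 breaks, C3-H5 forms, and O4-C5 rises to a double bond. C5 ends up drawn with a formal negative charge and O4 with a formal positive one.

To the forecaster, the product was a cyclic carbene with the oxygen feeding the empty orbital on C5. The forecaster judged that such a carbene would be a high-energy species even with that help. It reasoned that the small rings of the reactant would store a lot of energy, but it still expected the step to run uphill. The forecaster reasoned that the forward barrier should be that uphill energy plus the reverse barrier of the insertion. It expected the reverse barrier to be of moderate height, since carbene insertions into carbon-hydrogen bonds should not be demanding.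

The forecaster expected the transition state to look like the carbene side because the forward direction would be uphill. It reasoned that the oxygen should ease the empty orbital growing on C5, and that C3-C5 could stretch a long way while H5 stayed partly bound to C5. The forecaster concluded that the saddle point would be late. It guessed that C3-C5 would be close to gone and that C5-H5 would be stretched to a lesser degree.

Now for what the computed structures give. The level is ωB97M-V/def2-TZVP//B3LYP-D3(BJ)/def2-SVP in the gas phase and the energies are given in electronic energy, unless something else is named; a barrier is counted from the minimum at the reactant end of the path. The step as a whole carries a reaction energy of 4.1 kcal/mol in electronic energy between the minima at the two ends of the path at ωB97M-V/def2-TZVP//B3LYP-D3(BJ)/def2-SVP in the gas phase. How high is the pass between the two ends? Keeping the structures of the saddle point and of the minima on both sides as B3LYP-D3(BJ)/def2-SVP gave them, the barrier in electronic energy above the minimum at the reactant end of the path in the gas phase is 59.0 kcal/mol at B3LYP-D3(BJ)/def2-SVP, 59.3 kcal/mol at M06-2X/def2-TZVP and 57.2 kcal/mol at ωB97M-V/def2-TZVP. The blind forecast of 40.0 kcal/mol for the barrier in electronic energy above the minimum at the reactant end of the path at ωB97M-V/def2-TZVP//B3LYP-D3(BJ)/def2-SVP in the gas phase came out 17.2 kcal/mol too low.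

Next comes the geometry of that pass. The saddle point has a single imaginary frequency of 1292i cm-1. Along the path the bonds change in one stage.

Take the bond that gives up its hydrogen. For H5 on C5, the path opens with a C5-H5 distance of 1.09 Å at the reactant end of the path and reaches a C5-H5 distance of 1.38 Å at the transition state. The forecast of 1.35 Å for C5-H5 came out 0.03 Å too short, which counts as a hit. On the receiving carbon, the hydrogen shows a C3-H5 distance of 1.35 Å, and the path closes with a C3-H5 distance of 1.10 Å at the product end of the path. C3-H5 at the transition state, 1.35 Å, and C5-H5, 1.38 Å, are about the same.

Now the shared edge of the two rings. Here the path opens with a C3-C5 distance of 1.51 Å at the reactant end of the path and reaches a C3-C5 distance of 1.86 Å at the transition state. The forecast of 2.20 Å for C3-C5 came out 0.34 Å too long.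

Turn to the vibration that carries the molecule over the pass. Of the stretching of the three forming and breaking bonds in the imaginary mode, C3-H5 makes up 49%, and of the stretching of the three forming and breaking bonds in the imaginary mode, C5-H5 makes up 49%. Of the stretching of the three forming and breaking bonds in the imaginary mode, C3-C5 makes up 1%.

Bond orders are Wiberg bond orders in the IAO basis and charges are IAO charges, at B3LYP-D3(BJ)/def2-SVP. The three bonds that form or break stand at C3-H5 with a bond order of 0.45 at the transition state, C5-H5 with a bond order of 0.46 and C3-C5 with a bond order of 0.52. The link between the oxygen and its neighbour shows O4-C5 with a bond order of 1.04. The calculation has a charge of 0.09 e on C5 at the reactant end of the path, set beside a charge of -0.02 e on C5 at the transition state. The migrating hydrogen carries a charge of 0.14 e on H5 at the reactant end of the path, set beside a charge of 0.16 e on H5 at the transition state.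

How far has each change gone? C5-H5 has covered 51% of the way to its product bond order, and C3-H5 has covered 46% of the way to its product bond order. C3-C5 has covered 46% of the way to its product bond order. The three forming and breaking bonds have made 48% of their change in bond order on average, with a synchronicity of 0.97 at the transition state. The blind forecast that the transition state would be late does not hold: the saddle point is central.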